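Look at the structures the way the forecaster did. The forecaster pictured two groups changing places in one move. In the reactant `[H]\N=[C:9](/[N:1]=[C:4](C)\[CH:3]=N\[H])[N:5](C)C` the dimethylamino nitrogen N5 sits on C9, and H3 sits on C3. In the product `[H]/N=[C:3](/[CH:4](C)[N:1]=[C:9]=N)[N:5](C)C` N5 is bonded to C3 and the former H3 to C4. What has to happen on the way? N5-C9 breaks and N5-C3 forms, while C3-H3 breaks and C4-H3 forms.

How much should that cost? The forecaster reasoned that the chain from N5 through C9, N1 and C4 to C3 would have to curl into a cycle while a hydrogen bridge between C3 and C4 was being built. It reasoned that the heavy-atom changes and the hydrogen shift would come with charge separation at the migrating nitrogen and at the carbon accepting the hydrogen. The forecaster thought that the dimethylamino group and the methyl group on C4 would ease this somewhat, but it expected the cost of the bridged arrangement to remain. The barrier was therefore expected to exceed that of an ordinary pericyclic shift.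

And the hydrogen bridge? The forecaster argued that a shift between neighbouring carbons should sit near its midpoint, with both bonds to H3 stretched. It guessed that the breaking bond would be the shorter of the two, because it thought the heavy-atom reorganisation would lag. For the path as a whole, the forecaster expected a transition state in the middle.

Now turn to the optimised saddle point, where the reacting atoms form a ring of six atoms. Start with the hydrogen, which leaves from a C3-H3 distance of 1.10 Å at the reactant end of the path. At the saddle point you find a C3-H3 distance of 1.47 Å at the transition state. On that breaking bond, the forecast of 1.32 Å for C3-H3 was 0.15 Å too short, which counts as a hit. Where is H3 relative to its new partner? The structure has a C4-H3 distance of 1.59 Å, against a C4-H3 distance of 1.10 Å at the product end of the path. The blind forecast of 1.42 Å for C4-H3 at the transition state was 0.17 Å too short.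

What about the nitrogen? The same geometry shows an N5-C3 distance of 1.60 Å and an N5-C9 distance of 1.55 Å. N5 is thus held by both carbons at this point of the path. Which motion carries the molecule over the top? The saddle point has a single imaginary frequency of 1011i cm-1. Within that mode, C3-H3 makes up 68% of the stretching of the four forming and breaking bonds in the imaginary mode, and C4-H3 makes up 30% of the stretching of the four forming and breaking bonds in the imaginary mode.

Lengths are one measure; bond orders are another, and you need a convention for them: charges are IAO charges and bond orders are Wiberg bond orders in the IAO basis, at B3LYP-D3(BJ)/def2-SVP. For the two forming bonds, the bond order of C4-H3 at the transition state, 0.32, is smaller than that of N5-C3, 0.74. For the two breaking bonds, the bond order of C3-H3 at the transition state, 0.40, is smaller than that of N5-C9, 0.80. How far has each bond come? On the hydrogen side, C3-H3 has made 57% of its change in bond order at the transition state, while C4-H3 has made 34% of its change in bond order. On the nitrogen side, N5-C3 has made 65% of its change in bond order, and N5-C9 has made 31% of its change in bond order. Over the whole set, the four forming and breaking bonds have made 47% of their change in bond order on average. As to where on the path this places the saddle point, the blind forecast that the transition state would be central holds: the saddle point is central.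

That leaves the energies, and again a convention comes before the numbers: barriers are counted from the minimum at the reactant end of the path; unless something else is named they are given in electronic energy, in the gas phase, at ωB97M-V/def2-TZVP//B3LYP-D3(BJ)/def2-SVP. Between reactant and product the calculation finds a reaction energy of 0.3 kcal/mol in electronic energy between the minima at the two ends of the path at ωB97M-V/def2-TZVP//B3LYP-D3(BJ)/def2-SVP in the gas phase. How high is the pass between them? The climb comes out as a barrier in electronic energy above the minimum at the reactant end of the path at ωB97M-V/def2-TZVP//B3LYP-D3(BJ)/def2-SVP in the gas phase that comes to 59.0 kcal/mol. Set against that number, the blind forecast of 48.0 kcal/mol for the barrier in electronic energy above the minimum at the reactant end of the path at ωB97M-V/def2-TZVP//B3LYP-D3(BJ)/def2-SVP in the gas phase was 11.0 kcal/mol too low.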